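In `CC/[C:2](C)=[S+:7]/[O-:6].N#C[C:8]#[C:1]C#N>>CC[C@@:2]1(C)[S:7][O:6][C:1](C#N)=[C:8]1C#N`, the bonds to be made are C2-C8 and O6-C1, and no bond of the reactants is broken outright: C2-S7 drops to a single bond and C8-C1 drops to a double bond. As drawn, from left to right, this step is a 1,3-dipolar cycloaddition of a sulfine (a thiocarbonyl oxide) to an alkyne. The sulfine `CC/[C:2](C)=[S+:7]/[O-:6]` brings a chain of three atoms, C2, S7 and O6. In this chain C2 is doubly bonded to S7 and S7 is singly bonded to O6, and as drawn S7 carries a positive formal charge and O6 a negative one. The alkyne `N#C[C:8]#[C:1]C#N` brings its two triple-bonded carbons, C8 and C1. It is symmetric as drawn, so these two atoms differ only in their labels. The new bonds are made at the two ends of the chain: C2 is joined to C8, and O6 is joined to C1. S7, the middle atom, gains no new partner and stays between C2 and O6. The sulfur-oxygen link is drawn single on both sides of the arrow. At the reacting atoms, C2 bears a methyl group and an ethyl group, and both groups stay on it in the product. C1 and C8 each bear a cyano group, and these two groups also stay in place. None of the reacting atoms carries a hydrogen. The product `CC[C@@:2]1(C)[S:7][O:6][C:1](C#N)=[C:8]1C#N` is a five-membered ring, running from C2 through S7, O6 and C1 to C8 and back to C2, and it shows no formal charges. Its sulfur and oxygen are neighbours in the ring, and its C1 and C8 are joined by the ring's double bond, with a cyano group on each. Its C2 is now a ring carbon with four different substituents: the methyl group, the ethyl group, S7 and C8. At the saddle point the reacting atoms C2, S7, O6, C1 and C8 form a ring of five atoms. Counted from the complex of the two partners, the energies are electronic, at B3LYP-D3(BJ)/def2-SVP in the gas phase; how far a bond has come is measured by the share made of its change in Wiberg bond order from end to end of the path. The barrier comes to 16.0 kcal/mol, the reaction energy to -49.5 kcal/mol. The saddle point in numbers: C2-C8 2.54 Å (bond order 0.21) and O6-C1 1.81 Å (bond order 0.48). There the two forming bonds have come 31% of their way on the mean; in its class, 405 steps computed alike, the median is 30% and eight of ten lie between 28% and 31%: this step lies at the upper edge of that span, within a point of its end. Halved at the median of their reaction energies, -57.5 kcal/mol, these steps show a median of 29% at the saddle points of the more downhill half and of 30% in the other half: within a point of each other: in this class the two halves do not part; this step is of the less downhill half. From class to class: of the 87 classes computed alike, the third whose median reaction energies are the most downhill (-107.9 kcal/mol to -31.5 kcal/mol) has its classes' saddle points at a median of 27%, the middle third 39%, the third at the uphill end (-9.5 kcal/mol to +39.7 kcal/mol) 51%; this step's class, at -57.5 kcal/mol, is of the first third; for related steps textbooks know this direction, the more downhill the earlier the saddle point, as the Hammond postulate. On a next step of this step's class allow for 2 points to either side of the class's median: eight of ten or more of its steps lie within that. Oxidised sulfur needs a larger basis than def2-SVP. With the geometries unchanged, a better level, ωB97M-V/def2-TZVP, gives this step a barrier of 21.6 kcal/mol and a reaction energy of -47.1 kcal/mol. At ωB97M-V/def2-TZVP the median reaction energy for this step's class would be about -50 kcal/mol in place of -57.5 kcal/mol.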